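`C[C:9](O)=[O:2].C[O:1][CH:3](C)[CH3:5]`

The bonds of this reaction change within a ring of six atoms at the transition state: O1, C9, O2, H5, C5 and C3. The ring is made from two molecules. Acetic acid, `C[C:9](O)=[O:2]`, supplies the carbonyl carbon C9 and the carbonyl oxygen O2. The ether `C[O:1][CH:3](C)[CH3:5]` supplies the methoxy oxygen O1, the carbon C3 to which that oxygen is bonded, the neighbouring methyl carbon C5, and one hydrogen of that methyl group, H5.

Read around the ring, the drawn structures fix what has to happen. O1-C9 forms, and the methoxy group thereby passes from the ether to the acid carbon. C3-O1 breaks. C5-H5 breaks, and H5-O2 forms, which places the hydrogen on the former carbonyl oxygen. C9-O2 drops to a single bond and C3-C5 rises to a double bond. The products are propene, `C[CH:3]=[CH2:5]`, and `C[O:1][C:9](C)(O)[OH:2]`, in which C9 carries a methyl group, a methoxy group and two hydroxyl groups.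

The drawing leaves several matters open. Does the path hold an intermediate, or does it run through in one go? Where on the path does the transition state lie? How far has each of the four bonds come there, and how high is the barrier?

Two conventions are needed for what comes next: bond orders are Wiberg bond orders in the IAO basis, and energies are given in electronic energy at B3LYP-D3(BJ)/def2-SVP in the gas phase, unless something else is named, and a barrier is counted from the complex of the two partners.

On the shape of the path, the path runs in one stage. A point on the climb shows where the methoxy oxygen stands between its two carbons and where the hydrogen stands between carbon and oxygen: 51% into the stretch of the path in which the bonds change, the electronic energy at B3LYP-D3(BJ)/def2-SVP in the gas phase stands at 58.9 kcal/mol above the complex of the two partners; O1-C9 is 1.76 Å long (bond order 0.42), H5-O2 is 1.54 Å long (0.15), C5-H5 is 1.13 Å long (0.74), C3-O1 is 1.93 Å long (0.58).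

The next thing to locate is the top of the profile. In the calculation, the transition state comes at 62% of the stretch of the path in which the bonds change, and judged by how far the bond changes have come, the transition state is central. For the two bonds at the methoxy oxygen, at the transition state, O1-C9 and C3-O1 are about equally far along. Setting the ether cleavage beside the arrival of the hydrogen, C3-O1 is further along than H5-O2 at the transition state.

The height of this saddle point is a 63.9 kcal/mol barrier in electronic energy above the complex of the two partners at B3LYP-D3(BJ)/def2-SVP in the gas phase. A single-point energy on the same geometry yields a 67.3 kcal/mol barrier in electronic energy above the complex of the two partners at ωB97M-V/def2-TZVP//B3LYP-D3(BJ)/def2-SVP in the gas phase.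

What remains is the product end of the stretch, where the points of interest are the separation of propene from the methoxy oxygen and the position of the transferred hydrogen: 98% into the stretch of the path in which the bonds change, the electronic energy at B3LYP-D3(BJ)/def2-SVP in the gas phase stands at 37.6 kcal/mol above the complex of the two partners; O1-C9 is 1.45 Å long (bond order 0.88), H5-O2 is 0.98 Å long (0.77), C5-H5 is 1.81 Å long (0.08), C3-O1 is 2.29 Å long (0.06).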